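`CC[C:5]#[N+:3][N-:7][C:9](C)=[C:1](C)[CH3:8]`

The bonds to be made and broken are H8-C5 and H8-C8, in this reaction: `CC[C:5]#[N+:3][N-:7][C:9](C)=[C:1](C)[CH3:8]>>CC/[CH:5]=[N:3]/[N:7]=[C:9](/C)[C:1](C)=[CH2:8]`. The step drawn here, read from left to right, is a [1,6] shift of hydrogen from a methyl group, cis to the dipole on the far carbon of the vinyl group, to the nitrile carbon of an N-vinyl nitrile imine, giving an azine. This shift is one of two rival steps of this nitrile imine, and this calculation does not show it to beat the other, ring closure to a 4H-pyrazole.

The left side is a neutral open-chain molecule that carries two formal charges, plus on N3 and minus on N7. C5 has no hydrogen there; it bears an ethyl group and a triple bond to N3. C8 is a methyl carbon on C1, and H8 is one of its three hydrogens. The right side is an azine with no formal charges, and the two sides are isomers, with the same atoms in a new arrangement. H8-C8 breaks, which leaves C8 as a methylene end with two hydrogens. H8-C5 forms, and C5 now holds one hydrogen beside its ethyl group. Counting along the chain from C8 through C1, C9, N7 and N3 to C5 gives six atoms, with H8 on the sixth in the product. N3-C5 drops from a triple to a double bond. C8-C1 rises to a double bond, C1-C9 drops to a single bond, and C9-N7 rises to a double bond.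

Both reaction energies are differences between the reactant and the product, each at its lowest located minimum, product side less reactant side; energies, geometries and harmonic frequencies alike come from B3LYP-D3(BJ)/def2-SVP, gas phase; in this class one molecule becomes another; 298.15 K, every species an ideal gas at 1 atm; the entropy term means minus the temperature times the entropy of the product side less that of the reactant side, so lost entropy shows as a plus. In electronic energy the reaction energy is -19.2 kcal/mol, in free energy -18.6 kcal/mol: this step's correction comes to +0.6 kcal/mol. The number of molecules stays the same, so translation and nearly all rotation carry over: the entropy term alone comes to +0.6 kcal/mol. Taking every class together, over 17,607 computed steps in which one molecule becomes another, none larger than 26 non-hydrogen atoms, the median of the corrections is +0.1 kcal/mol and four in five fall between -1.6 kcal/mol and +3.1 kcal/mol; where no class is known, the rule by the count of molecules adds nothing to the electronic reaction energy; keep a margin of 3.0 kcal/mol. Among 99 counted steps of this class the median correction is +1.4 kcal/mol; +0.6 kcal/mol to +2.5 kcal/mol holds four in five; the step told here stands at the lower end of that range. On a further step of the class the estimate of the reaction energy in free energy is its electronic reaction energy plus 1.4 kcal/mol, with a margin of 1.1 kcal/mol, and at least four in five of the counted corrections lie that near the median; such a margin covers the correction alone and says nothing of how accurate either reaction energy is; a class whose margin is over half of its median (1.1 kcal/mol on 1.4 kcal/mol) settles the correction's sign in four cases of five and leaves its size between +0.6 kcal/mol and +2.5 kcal/mol: the sign carries over, the amount does not. Worked on this step, the rule by the count of molecules keeps -19.2 kcal/mol; the calculation has -18.6 kcal/mol; the two lie 0.6 kcal/mol apart, inside the count's margin of 3.0 kcal/mol. The class's rule, worked likewise: -19.2 kcal/mol plus 1.4 kcal/mol gives -17.8 kcal/mol, and that lies 0.8 kcal/mol from the computed -18.6 kcal/mol, inside the class's margin of 1.1 kcal/mol; the nearer estimate is the one by the count of molecules. This step's electronic reaction energy is better taken from ωB97M-V/def2-TZVP, which on the same geometries gives -27.3 kcal/mol.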